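The forecaster saw the drawn structures and the list of bonds that change, and no number from any calculation. The step on the page is `CS[C:4]([O:1][C@H:2](CC=O)[CH2:3]C)=[S:5]>>C/[CH:3]=[CH:2]/CC=O.CS[C:4](=[O:1])[SH:5]`. The step drawn here, read from left to right, is a Chugaev elimination.

Start with the left side. C2 carries O1, a methylene group leading to the aldehyde, and C3, a methylene carbon that bears a methyl group and has H3 among its hydrogens. O1 is joined to C4, and C4 carries S5 through a double bond and a methylthio group as well. Two molecules stand on the right side. One is an alkene with its double bond between C3 and C2 and the aldehyde at the end of its chain. The other is a small molecule in which C4 has a double bond to O1, a single bond to S5 and the methylthio group, with the former H3 sitting on S5. The H3-S5 bond forms, H3-C3 breaks and C2-O1 breaks. In the same step C3-C2 rises to a double bond, O1-C4 rises to a double bond and C4-S5 drops to a single bond. The reacting atoms S5, C4, O1, C2, C3 and H3 form a ring of six atoms at the transition state.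

The forecaster reasoned that the methylthio group on C4 should make S5 fairly basic toward H3. It argued that this help should go only so far, since a hydrogen would have to move from carbon to sulfur and a carbon-oxygen bond would have to break in one neutral step. The ring should also cost some entropy compared with the flexible chain. At the transition state C2-O1 should be clearly stretched, since the secondary alkyl substitution would stabilise positive character developing at C2. The forecaster expected O1 to be a good leaving partner once S5 had begun to accept H3. H3 should stand roughly midway between C3 and S5, and H3-S5 should remain somewhat longer than a finished thiol bond. The forecaster concluded that neither the bond cleavage nor the hydrogen transfer should dominate, and that the transition state should be central.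

Energies come next. For every energy in this account, unless something else is named, barriers are counted from the reactant at its lowest located minimum and given in free energy (harmonic, 1 atm), in the gas phase, at ωB97M-V/def2-TZVP//B3LYP-D3(BJ)/def2-SVP. The calculation assigns the drawn step a reaction energy that comes to -6.0 kcal/mol between the separate, relaxed molecules of the two sides, in free energy (harmonic, 1 atm) at ωB97M-V/def2-TZVP//B3LYP-D3(BJ)/def2-SVP in the gas phase.

Now the height of the climb. With the saddle point and the minima on both sides kept as optimised at B3LYP-D3(BJ)/def2-SVP, the barrier in free energy (harmonic, 1 atm) above the reactant at its lowest located minimum in the gas phase comes to 31.4 kcal/mol at B3LYP-D3(BJ)/def2-SVP, 28.6 kcal/mol at B3LYP-D3(BJ)/def2-TZVP, 38.1 kcal/mol at M06-2X/def2-TZVP, 31.8 kcal/mol at PBE0-D3(BJ)/def2-TZVP and 36.3 kcal/mol at ωB97M-V/def2-TZVP. The blind forecast of 37.0 kcal/mol for the barrier in free energy (harmonic, 1 atm) above the reactant at its lowest located minimum at ωB97M-V/def2-TZVP//B3LYP-D3(BJ)/def2-SVP in the gas phase came out 0.7 kcal/mol too high, which counts as a hit.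

Two continuum media were tried on the same step as well. Going from the gas phase to the SMD (solvation model based on density) continuum model of toluene at B3LYP-D3(BJ)/def2-SVP, in electronic energy, lowers the barrier, counted from the reactant at its lowest located minimum, by 2.3 kcal/mol. Going from the gas phase to the SMD (solvation model based on density) continuum model of acetonitrile at B3LYP-D3(BJ)/def2-SVP, in electronic energy, lowers the barrier, counted from the reactant at its lowest located minimum, by 4.4 kcal/mol.

Now the geometry, beginning with the bond to the leaving oxygen. The optimised path has C2-O1 measuring 1.46 Å at the reactant end of the path and C2-O1 measuring 2.12 Å at the transition state. The forecast of 2.05 Å for C2-O1 came out 0.07 Å too short, which counts as a hit.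

The moving hydrogen comes next. On its carbon side the path has H3-C3 measuring 1.10 Å at the reactant end of the path and H3-C3 measuring 1.22 Å at the transition state. On its sulfur side the path has H3-S5 measuring 1.36 Å at the product end of the path and H3-S5 measuring 1.86 Å at the transition state. The forecast of 1.65 Å for H3-S5 came out 0.21 Å too short.

The ring of six reacting atoms carries an angle H3-C3-C2-O1 of 26° at the transition state. The path runs in one stage.

The last question is how far each bond has come. For this, the bond orders are of Wiberg's kind, in the IAO basis and the charges are IAO charges, at B3LYP-D3(BJ)/def2-SVP. The bonds to H3 show H3-S5 with a bond order of 0.28 at the transition state and H3-C3 with a bond order of 0.61, and the carbon-oxygen bond shows C2-O1 with a bond order of 0.27. Elsewhere in the ring the calculation has C3-C2 with a bond order of 1.29, O1-C4 with a bond order of 1.50 and C4-S5 with a bond order of 1.30. The oxygen carries a charge of -0.32 e on O1 at the reactant end of the path and a charge of -0.45 e on O1 at the transition state.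

Progress along each bond can be put in plain shares. C2-O1 has covered 69% of the way to its product bond order. H3-S5 has covered 30% of the way to its product bond order, and H3-C3 has covered 35% of the way to its product bond order. The C2-O1 cleavage thus runs ahead of the hydrogen transfer, against the forecaster's guess that neither would dominate. On average the three forming and breaking bonds stand at 44% of their change in bond order, and the step has a synchronicity of 0.73 at the transition state. Along the path C2-O1 changes before H3-S5, and along the path H3-C3 lags behind C2-O1. The blind forecast that the transition state would be central holds: this is a central transition state.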